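The bonds to make can be read off `C=C/[CH:4]=[N+:6](/C)[O-:7].C1C[CH:3]=[CH:8]1>>C=C[C@H:4]1[N:6](C)[O:7][C@@H:3]2CC[C@H:8]12`: C4-C8 forms and O7-C3 forms, while C4-N6 drops to a single bond and C8-C3 drops to a single bond. The step drawn here, read from left to right, is a 1,3-dipolar cycloaddition of a nitrone to an alkene.

What has to be known before any barrier can be quoted? First, where the structures come from: the saddle point and the minima on both sides were optimised at B3LYP-D3(BJ)/def2-SVP, and every other level is a single point on those structures. At the saddle point the reacting atoms form a ring of five atoms, and the shape is endo. Two questions are open. How high is the barrier at each level, and how far does each level stand from the level of the geometry?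

Unless something else is named, barriers are counted from the separated molecules and given in electronic energy, in the gas phase, at B3LYP-D3(BJ)/def2-SVP. For this saddle point the calculation arrives at a 13.2 kcal/mol barrier in electronic energy above the separated molecules at B3LYP-D3(BJ)/def2-SVP in the gas phase. And what of the two ends of the step? They are separated by a reaction energy that comes to -30.0 kcal/mol in electronic energy between the separate, relaxed molecules of the two sides at B3LYP-D3(BJ)/def2-SVP in the gas phase.

A sceptic changes one thing at a time, so the basis set comes next. What happens to the answer? The saddle point now carries a 12.9 kcal/mol barrier in electronic energy above the separated molecules at B3LYP-D3(BJ)/6-31G(d)//B3LYP-D3(BJ)/def2-SVP in the gas phase. Its companion figure is a reaction energy that comes to -31.4 kcal/mol in electronic energy between the separate, relaxed molecules of the two sides at B3LYP-D3(BJ)/6-31G(d)//B3LYP-D3(BJ)/def2-SVP in the gas phase. Going from B3LYP-D3(BJ)/def2-SVP to B3LYP-D3(BJ)/6-31G(d)//B3LYP-D3(BJ)/def2-SVP, in electronic energy in the gas phase, moves the barrier, counted from the separated molecules, by 0.3 kcal/mol: the two values count as about the same.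

Now keep that basis set and take another functional. What comes out? The step now has a 13.9 kcal/mol barrier in electronic energy above the separated molecules at M06-2X/6-31G(d)//B3LYP-D3(BJ)/def2-SVP in the gas phase. For the two ends there is a reaction energy that comes to -39.8 kcal/mol in electronic energy between the separate, relaxed molecules of the two sides at M06-2X/6-31G(d)//B3LYP-D3(BJ)/def2-SVP in the gas phase. Going from B3LYP-D3(BJ)/def2-SVP to M06-2X/6-31G(d)//B3LYP-D3(BJ)/def2-SVP, in electronic energy in the gas phase, moves the barrier, counted from the separated molecules, by 0.7 kcal/mol: the two values count as about the same.

Return to the basis set of the geometry's own level and take a third functional. What is the barrier there? The answer is an 11.9 kcal/mol barrier in electronic energy above the separated molecules at PBE0-D3(BJ)/def2-SVP//B3LYP-D3(BJ)/def2-SVP in the gas phase. Next to it comes a reaction energy that comes to -36.4 kcal/mol in electronic energy between the separate, relaxed molecules of the two sides at PBE0-D3(BJ)/def2-SVP//B3LYP-D3(BJ)/def2-SVP in the gas phase. Going from B3LYP-D3(BJ)/def2-SVP to PBE0-D3(BJ)/def2-SVP//B3LYP-D3(BJ)/def2-SVP, in electronic energy in the gas phase, lowers the barrier, counted from the separated molecules, by 1.3 kcal/mol.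

Two levels with a shared basis set remain, and each has to be asked the same questions. The first returns a 17.3 kcal/mol barrier in electronic energy above the separated molecules at ωB97M-V/def2-TZVP//B3LYP-D3(BJ)/def2-SVP in the gas phase. Its figure for the two ends is a reaction energy that comes to -36.1 kcal/mol in electronic energy between the separate, relaxed molecules of the two sides at ωB97M-V/def2-TZVP//B3LYP-D3(BJ)/def2-SVP in the gas phase. Going from B3LYP-D3(BJ)/def2-SVP to ωB97M-V/def2-TZVP//B3LYP-D3(BJ)/def2-SVP, in electronic energy in the gas phase, raises the barrier, counted from the separated molecules, by 4.1 kcal/mol. The second returns a 19.5 kcal/mol barrier in electronic energy above the separated molecules at ωB97X-D/def2-TZVP//B3LYP-D3(BJ)/def2-SVP in the gas phase. Its two ends give a reaction energy that comes to -31.8 kcal/mol in electronic energy between the separate, relaxed molecules of the two sides at ωB97X-D/def2-TZVP//B3LYP-D3(BJ)/def2-SVP in the gas phase. Going from B3LYP-D3(BJ)/def2-SVP to ωB97X-D/def2-TZVP//B3LYP-D3(BJ)/def2-SVP, in electronic energy in the gas phase, raises the barrier, counted from the separated molecules, by 6.3 kcal/mol.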